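`C[Si](C)(C)O[CH2:5][CH2:3][Se@@:1](C)=[O:4]`

A trimethylsilyloxy group and the hydrogen H5 sit on C5, and its neighbour C3 carries Se1, which bears a methyl group and a doubly bonded oxygen, O4, in the step `C[Si](C)(C)O[CH2:5][CH2:3][Se@@:1](C)=[O:4]>>C[Se:1][OH:4].C[Si](C)(C)O[CH:5]=[CH2:3]`. The step drawn here, read from left to right, is a selenoxide syn elimination. Beside H5, C5 carries one further hydrogen, and C3 carries two. The reactant `C[Se@@:1](=[O:4])[CH2:3][CH2:5]O[Si](C)(C)C` is an open-chain selenoxide and a silyl ether at once, with C3 and C5 as the two-carbon link between Se1 and the silyloxy oxygen. The step splits this one molecule into two: `C[Se:1][OH:4]`, a selenenic acid in which Se1 carries the methyl group and the hydroxyl oxygen O4, and `[CH2:3]=[CH:5]O[Si](C)(C)C`, a silyl enol ether with the silyloxy group on C5. H5 passes from C5 to O4: the H5-C5 bond breaks and the H5-O4 bond forms. The C3-Se1 bond breaks in the same step, and the C5-C3 bond rises to a double bond. The link between Se1 and O4 is drawn double in the reactant and single in the product. Se1 is a stereocentre as drawn in the reactant and no stereocentre in the product. The structures are the gas-phase ones throughout, and a solvent model is laid on them in single-point calculations; the barriers told here are electronic energies, all at B3LYP-D3(BJ)/def2-SVP; each barrier stands above the reactant at its lowest located minimum. In the gas phase this step's barrier is 22.0 kcal/mol; in a conductor-like polarizable continuum model of toluene it is 22.9 kcal/mol: a change of +0.9 kcal/mol. Looking at all 134 counted steps of this class, the same change of medium shifts the barrier by +1.1 kcal/mol in the median, and by +0.4 kcal/mol to +1.5 kcal/mol in eight of ten; this step belongs to those counted and lies within that span. When a further step of the class is taken up, the class's rule gives that step's barrier in the conductor-like model of toluene as the one in the gas phase plus 1.1 kcal/mol; the margin that goes with the estimate is 0.7 kcal/mol, the farthest that the span runs from its median; that margin is on the change of medium alone; with 0.7 kcal/mol of margin on 1.1 kcal/mol, eight cases of ten share the sign of the shift, while its size runs from +0.4 kcal/mol to +1.5 kcal/mol. With this step's own numbers the rule reads 22.0 kcal/mol plus 1.1 kcal/mol, or 23.1 kcal/mol; computed in the conductor-like model of toluene, the barrier is 22.9 kcal/mol; the two lie 0.2 kcal/mol apart, inside the margin; without the 1.1 kcal/mol of the rule the gap is 0.9 kcal/mol. On the same geometries the more reliable ωB97M-V/def2-TZVP gives this step a gas-phase barrier of 30.3 kcal/mol.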